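In `O=[C:7]=[CH:8]Cl.C1CO[CH:3]=[CH:5]C1>>O=[C:7]1[C@@H:8](Cl)[C@@H:3]2OCCC[C@H:5]12`, what happens at C8-C3 and C7-C5, and which bonds have to be made and which broken?

As drawn, from left to right, this step is a [2+2] cycloaddition of a ketene with an alkene to a cyclobutanone.

Two bonds have to be made: C8-C3 forms and C7-C5 forms. No bond breaks outright as drawn. C8-C7 drops to a single bond, and C5-C3 drops to a single bond. In the ketene, C7 is the central carbon, double-bonded to oxygen, and C8 at the end of the chain carries one hydrogen and the chlorine. The other molecule is a six-membered ring holding one oxygen atom and one double bond, between C3 and C5. C3 is bonded to the ring oxygen and one hydrogen, and C5 is bonded to a ring methylene and one hydrogen. In the product a four-membered ring runs through C7, C8, C3 and C5. It is fused to the six-membered ring at C3 and C5, and a defined configuration is drawn at C8, C3 and C5.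

Nothing was optimised in a solvent model: the gas-phase geometries are kept, and the energy in such a model is computed on them as they are; as its zero a barrier has the separated molecules; barriers are told in electronic energy, at B3LYP-D3(BJ)/def2-SVP. In the gas phase this step's barrier is 8.1 kcal/mol; in a conductor-like polarizable continuum model of toluene it is 4.3 kcal/mol, a shift of -3.8 kcal/mol with the change of medium. Among the steps counted for the class, 79 in all, the shifts centre on a median of -1.7 kcal/mol, with eight of ten inside -3.1 kcal/mol to -0.9 kcal/mol; this step is one of the counted; it lies below that span. If a further step of this class is in question, the estimate of the barrier in the conductor-like model of toluene is the value in the gas phase less 1.7 kcal/mol; the margin that goes with the estimate is 1.4 kcal/mol, the span's greatest distance from the median; no error of a continuum model is in that margin, only the spread of the shift; with 1.4 kcal/mol of margin on 1.7 kcal/mol, eight cases of ten share the sign of the shift, while its size runs from -3.1 kcal/mol to -0.9 kcal/mol. Taking this step as the case, 8.1 kcal/mol less 1.7 kcal/mol is 6.4 kcal/mol; computed in the conductor-like model of toluene, the barrier is 4.3 kcal/mol; the gap, 2.1 kcal/mol, lies outside the margin; with nothing taken off the gap would be 3.8 kcal/mol.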